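In `C[C:1]#[N+:5][CH-:6]/[CH:9]=[C:10](/c1ccccc1F)[CH3:8]>>C/[CH:1]=[N:5]/[CH:6]=[CH:9]\[C:10](c1ccccc1F)=[CH2:8]`, H8-C1 has to form and H8-C8 has to break. The step drawn here, read from left to right, is a [1,6] shift of hydrogen from a methyl group, cis to the dipole on the far carbon of the vinyl group, to the nitrile carbon of a C-vinyl nitrile ylide, giving a 2-azatriene.

What can be read from the drawing before any calculation enters? H8 begins on C8, a methyl carbon attached to C10. C10 also bears the aromatic ring with its fluorine, and it is joined by a double bond to C9. H8 has to end on C1, a carbon that carries a methyl group of its own and stands in a triple bond to N5. The two ends of the hydrogen's journey are linked through C10, C9, C6 and N5. The drawing also rearranges that chain: C8-C10 rises to a double bond, C9-C6 rises to a double bond, C10-C9 drops to a single bond, and C1-N5 drops to a double bond. N5 bears a formal positive charge and C6 a formal negative one, and the product shows neither.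

Three things remain open. Where does the hydrogen stand at the saddle point? What has happened along the chain by then? And what does the whole change cost?

The optimised saddle point has lengths of 1.42 Å for H8-C1 and 1.30 Å for H8-C8 at the transition state. For scale, the path has an H8-C8 distance of 1.10 Å at the reactant end of the path and an H8-C1 distance of 1.11 Å at the product end of the path. Is this structure really about the motion of that hydrogen? The calculation finds a single imaginary frequency of 1006i cm-1. H8-C1 makes up 54% of the stretching of the two forming and breaking bonds in the imaginary mode, and H8-C8 makes up 46% of the stretching of the two forming and breaking bonds in the imaginary mode.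

Distances still leave open how much of each bond is present. To put that in figures, by bond order is meant the Wiberg bond order in the IAO basis, by charge the IAO charge, at B3LYP-D3(BJ)/def2-SVP. The saddle point carries H8-C1 with a bond order of 0.39 at the transition state and H8-C8 with a bond order of 0.54. H8-C1 stands at 42% of its change in bond order, and H8-C8 stands at 44% of its change in bond order. Which of the two has come further? At the transition state, H8-C8 and H8-C1 are about equally far along. Does the hydrogen carry charge with it on the way across? It shows a charge of 0.13 e on H8 at the reactant end of the path and a charge of 0.13 e on H8 at the transition state.

Now the chain, at the transition state again. Here stand C8-C10 with a bond order of 1.24 and C9-C6 with a bond order of 1.33. Beside them stand C10-C9 with a bond order of 1.48 and N5-C6 with a bond order of 1.40.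

Where does this structure lie between reactant and product? The saddle point is central, and the path has a single stage.

Only the energy is still missing, and it needs a stated convention: unless something else is named, barriers are counted from the reactant at its lowest located minimum and given in electronic energy, in the gas phase, at PBE0-D3(BJ)/def2-TZVP//B3LYP-D3(BJ)/def2-SVP. How high is the pass? The calculation puts it at a 12.3 kcal/mol barrier above the reactant at its lowest located minimum, in electronic energy at PBE0-D3(BJ)/def2-TZVP//B3LYP-D3(BJ)/def2-SVP in the gas phase. And where does the step end? Its balance is a -19.9 kcal/mol reaction energy between the reactant and the product, each at its lowest located minimum, in electronic energy at PBE0-D3(BJ)/def2-TZVP//B3LYP-D3(BJ)/def2-SVP in the gas phase.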